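Start with the groups at the reacting atoms: in `c1ccc([N+:9](=[CH2:5])[O-:1])cc1.N#C[C:7](C#N)=[CH2:3]>>N#C[C:7]1(C#N)[O:1][N:9](c2ccccc2)[CH2:5][CH2:3]1`, a phenyl ring sits on N9 and two cyano groups sit on C7. The step drawn here, read from left to right, is a 1,3-dipolar cycloaddition of a nitrone to an alkene.

What is the molecule on the left? `[CH2:5]=[N+:9]([O-:1])c1ccccc1` is the nitrone: N9 bears the formal positive charge, O1 bears the formal negative charge, and C5 is a methylene end double-bonded to N9. And its partner? `[CH2:3]=[C:7](C#N)C#N` is the alkene: its methylene end, C3, is double-bonded to C7, and C3 holds both hydrogens of that molecule. On the right stands a single molecule, `N#C[C:7]1(C#N)[O:1][N:9](c2ccccc2)[CH2:5][CH2:3]1`, and it carries no formal charges.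

Which bonds are new on the product side? C5-C3 forms between the two methylene ends, and O1-C7 forms between the oxygen of the nitrone and the carbon that bears the cyano groups. Which bonds are gone? No pair of atoms parts here: C5-N9 drops to a single bond, and C3-C7 drops to a single bond. What does the product look like around those atoms? It holds a ring of five atoms, in the sequence C7, O1, N9, C5, C3. C5 and C3 are now two neighbouring methylene groups in that ring, with N9 at one end of the pair and C7 at the other. O1 links the same two atoms by the shorter route.

All energies are electronic energies in the gas phase; only the level of the energy changes: the geometries are those of B3LYP-D3(BJ)/def2-SVP; by reaction energy is meant the difference between the separate, relaxed molecules of the two sides. For this step the calculation gives a reaction energy of -28.1 kcal/mol at B3LYP-D3(BJ)/def2-SVP and of -21.4 kcal/mol at B3LYP-D3(BJ)/def2-TZVP; that is a shift of +6.7 kcal/mol. Over 482 counted steps of this class, the shift has its median at +7.3 kcal/mol; +6.2 kcal/mol to +8.4 kcal/mol holds eight of ten; among those counted, this step lies inside that span. Given a further step of the class, its reaction energy at B3LYP-D3(BJ)/def2-SVP plus 7.3 kcal/mol stands for the one at B3LYP-D3(BJ)/def2-TZVP, with a margin of 1.1 kcal/mol (how far the span above reaches from its median); the margin tells how well the one level can stand in for the other in this class, not how accurate either is. Applied to this step, the rule turns -28.1 kcal/mol into -20.8 kcal/mol (plus 7.3 kcal/mol); the calculation at B3LYP-D3(BJ)/def2-TZVP has -21.4 kcal/mol; the difference, 0.6 kcal/mol, is inside the margin. B3LYP-D3(BJ)/def2-TZVP puts this step's reaction energy too high: on the same geometries ωB97M-V/def2-TZVP gives -32.5 kcal/mol.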